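`CC(C)[C:9]#[N+:7][O-:4].CS/[CH:8]=[CH:2]/C>>CS[C@H:8]1[C:9](C(C)C)=[N:7][O:4][C@@H:2]1C`

`CC(C)[C:9]#[N+:7][O-:4].C/[CH:8]=[CH:2]/C>>CC(C)[C:9]1=[N:7][O:4][C@H:2](C)[C@H:8]1C`

The pair shown is made of two reactions of a single class: from left to right as drawn, a 1,3-dipolar cycloaddition of a nitrile oxide to an alkene each time.

The one change between the two structures is the group on C8: the methylthio member has a methylthio group there, joined through sulfur, and the methyl member has a methyl group. On the left-hand side of each reaction stand two molecules. One is the same nitrile oxide in both members, with an isopropyl group on C9, a formal plus charge on N7 and a formal minus charge on O4. The other is the alkene, with its double bond C8-C2 and a methyl group on C2. On the right-hand side stands a single molecule, a neutral five-membered ring of C9, N7, O4, C2 and C8. Two new bonds are in it, C9-C8 and O4-C2. C8-C2 drops to a single bond. The triple bond C9-N7 is gone, and a double bond stands between these two atoms on the right-hand side. The changed group sits directly on C8, an atom whose bonds change, on both sides: on the left-hand side on a carbon of the double bond, on the right-hand side on a ring carbon bonded to C9 and C2.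

What is compared throughout is the electronic reaction energy in the gas phase; both reaction energies are defined alike: the difference between the separate, relaxed molecules of the two sides, with the left-hand side subtracted; a difference of 1.0 kcal/mol or less is too close to call; above that, the lower reaction energy is the more negative or less positive one; reactants and products keep the structures optimised at B3LYP-D3(BJ)/def2-SVP, at whichever level their energy is computed.

For the reaction energy at B3LYP/def2-SVP the calculation returns -35.4 kcal/mol for the methylthio member and -35.5 kcal/mol for the methyl member: too close to call, the difference being 0.1 kcal/mol.

At B3LYP-D3(BJ)/def2-SVP the methylthio member shows a reaction energy of -44.9 kcal/mol, the methyl member one of -43.2 kcal/mol: the methylthio member is lower in reaction energy by 1.7 kcal/mol.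

The methyl member's reaction energy less the methylthio member's equals the energy of an exchange on paper, in which the methyl member's reaction runs forwards and the methylthio member's backwards.

From B3LYP/def2-SVP to B3LYP-D3(BJ)/def2-SVP, -9.5 kcal/mol is the shift of the methylthio member's reaction energy and -7.7 kcal/mol that of the methyl member's; the difference was -0.1 kcal/mol and becomes +1.7 kcal/mol: a change of 1.8 kcal/mol.

For this class the count runs over 865 pairs, which draw on 961 reactions: 0.6 kcal/mol is the median size of a difference's change, 7.4 kcal/mol that of a reaction energy's shift; in eight pairs out of ten the change is 1.3 kcal/mol or less; of 597 pairs with a lower member at B3LYP/def2-SVP, that member is still the lower at B3LYP-D3(BJ)/def2-SVP in 528, the other one in 8, and the call is too close in 61; this pair was itself counted.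

Given a further pair from this class, estimate the difference at B3LYP-D3(BJ)/def2-SVP by the one at B3LYP/def2-SVP; eight times out of ten the two lie within 1.3 kcal/mol; the ranking is kept in 528 of 597 ranked pairs; one reaction energy alone shifts by 7.4 kcal/mol in the median, at least double the 0.6 kcal/mol of a difference; the accuracy of either level is not what these counts test.

This pair's own difference changes by 1.8 kcal/mol between the two settings, outside the rule's 1.3 kcal/mol; no ranking can be given at B3LYP/def2-SVP; at B3LYP-D3(BJ)/def2-SVP the methylthio member is the lower.

How often such an estimate holds was counted on some computed cases of the class; for further cases it may hold less often.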